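Start with what is drawn. In the diene `Cl[C:7]([CH:5]=[CH2:1])=[CH2:8]` the chlorine stands on C7, an inner carbon bonded to C5 and to the methylene end C8; C5 carries the other methylene end, C1. The alkene `CO/[CH:6]=[CH:4]/[N+](=O)[O-]` has a methoxy group on C6 and a nitro group on C4, trans across its double bond.

Each end of the diene has to bond to one end of the alkene, and there are two ways to pair them. In the meta pairing, `Cl[C:7]([CH:5]=[CH2:1])=[CH2:8].CO/[CH:6]=[CH:4]/[N+](=O)[O-]>>CO[C@@H:6]1[CH2:1][CH:5]=[C:7](Cl)[CH2:8][C@H:4]1[N+](=O)[O-]`, C1-C6 and C8-C4 form. In the para pairing, `Cl[C:7]([CH:5]=[CH2:1])=[CH2:8].CO/[CH:6]=[CH:4]/[N+](=O)[O-]>>CO[C@H:6]1[CH2:8][C:7](Cl)=[CH:5][CH2:1][C@@H:4]1[N+](=O)[O-]`, C1-C4 and C8-C6 form. Each pairing comes in an endo and an exo form. That gives four paths: endo meta, endo para, exo para and exo meta. At each transition state the reacting atoms form a ring of six atoms. On all four paths C5-C7 rises to a double bond, and C1-C5, C7-C8 and C4-C6 drop to single bonds. Every product is a six-membered ring with the chlorine on its double bond and the methoxy and nitro groups on neighbouring carbons.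

The forecaster reasoned that the pull of the nitro group and the push of the methoxy group would make C6 the carbon most ready to accept electrons from the diene. It reasoned that the chlorine on C7 would make C8 the more nucleophilic end of the diene. The forecaster expected that the para paths would lie below the meta paths, with C8 meeting C6. The forecaster thought that the nitro group would interact favourably with the diene when tucked under it, so endo should lie below exo in both pairings. The forecaster judged that the meta mismatch would weigh somewhat more than the endo-exo difference. The forecaster expected that the endo para path would have the lowest barrier, then the exo para path, then the endo meta path, with the exo meta path highest.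

Barriers are counted from the separated molecules; unless something else is named they are given in electronic energy, in the gas phase, at ωB97M-V/def2-TZVP//B3LYP-D3(BJ)/def2-SVP. On the four barriers, the blind forecast that the barriers would rise in the order the endo para path, the exo para path, the endo meta path and the exo meta path does not hold: in rising order of the barrier in electronic energy above the separated molecules at ωB97M-V/def2-TZVP//B3LYP-D3(BJ)/def2-SVP in the gas phase: the exo para path, 22.2 kcal/mol, and the exo meta path, 22.3 kcal/mol, and the endo para path, 23.1 kcal/mol, about the same; the endo meta path, 24.4 kcal/mol.

Now set the two exo paths side by side: the barrier in electronic energy above the separated molecules at ωB97M-V/def2-TZVP//B3LYP-D3(BJ)/def2-SVP in the gas phase of the exo meta path and that of the exo para path lie 0.1 kcal/mol apart, which counts as about the same. The exo para path and the exo meta path lie too close to name a winner. The two para paths make the next pair, and the barrier in electronic energy above the separated molecules at ωB97M-V/def2-TZVP//B3LYP-D3(BJ)/def2-SVP in the gas phase of the endo para path and that of the exo para path lie 0.9 kcal/mol apart, which counts as about the same. Between the exo para and endo meta paths, the barrier in electronic energy above the separated molecules at ωB97M-V/def2-TZVP//B3LYP-D3(BJ)/def2-SVP in the gas phase of the exo para path lies 2.2 kcal/mol below that of the endo meta path. Over all four paths there is a range of 2.2 kcal/mol between the lowest and the highest value of the barrier in electronic energy above the separated molecules at ωB97M-V/def2-TZVP//B3LYP-D3(BJ)/def2-SVP in the gas phase in the series.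

How far have the new bonds come at the saddle points? The bond orders are of Wiberg's kind, in the IAO basis, at B3LYP-D3(BJ)/def2-SVP. The transition state is early in all four paths.

Take the meta pairing, where C1-C6 and C8-C4 are the new bonds. C1-C6 stands at 40% of its change in bond order at the transition state of the endo meta path, and C8-C4 stands at 35% of its change in bond order. At the transition state of the endo meta path, C1-C6 and C8-C4 are about equally far along. The exo form reads the same way in outline: C1-C6 stands at 41% of its change in bond order at the transition state of the exo meta path, and C8-C4 stands at 36% of its change in bond order. At the transition state of the exo meta path, C1-C6 and C8-C4 are about equally far along.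

In the para pairing the new bonds are C1-C4 and C8-C6. C1-C4 stands at 33% of its change in bond order at the transition state of the endo para path, and C8-C6 stands at 43% of its change in bond order. For the exo form, C1-C4 stands at 33% of its change in bond order at the transition state of the exo para path, and C8-C6 stands at 45% of its change in bond order.

For a single figure per transition state, in rising order of the synchronicity at the transition state: the exo para path, 0.84, and the endo para path, 0.87, about the same; the endo meta path, 0.94, and the exo meta path, 0.94, about the same.

Beyond the saddle points lie the ring products, and in rising order of the reaction energy in electronic energy between the separate, relaxed molecules of the two sides at ωB97M-V/def2-TZVP//B3LYP-D3(BJ)/def2-SVP in the gas phase: the endo para path, -46.0 kcal/mol, and the exo para path, -46.0 kcal/mol, and the endo meta path, -45.6 kcal/mol, and the exo meta path, -45.6 kcal/mol, about the same.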